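In `c1(ccc(cc1)C(c1cc(c2ccc[n:9]n12)C(=O)OCC)=O)F.[CH3:8][Br:6]>>O(C(=O)c1c2ccc[n+:9]([CH3:8])n2c(c1)C(c1ccc(F)cc1)=O)CC.[Br-:6]`, the new bond N9-C8 forms and the bond C8-Br6 breaks. The step is a halide displacement at carbon by the ring nitrogen of a pyridine-type heteroarene. In the substrate, N9 is an uncharged ring nitrogen bonded to the other ring nitrogen, the one at the ring fusion. In the bromomethane, C8 carries Br6. In the product, N9 bears C8 and a formal positive charge, and Br6 stands alone as bromide. One saddle point separates the two sides. How high is its barrier, and does that barrier keep one value when the kind of energy changes, or when the zero of the count changes?

Values are gas-phase electronic energy, measured from the separate molecules, if nothing else is said. The neural network potential OrbMol v2 gave geometries and energies. For this step the computation gives a 37.0 kcal/mol barrier, in electronic energy, above the isolated molecules. A single starting conformer stands behind the barrier.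

The next kind of energy on offer here is free energy. The treatment of low modes after Grimme gives each vibration an entropy between that of a harmonic oscillator and that of a free rotor, the closer to the rotor the softer the vibration, while zero-point energy and enthalpy stay harmonic. The same saddle point then carries a 49.8 kcal/mol barrier, in free energy (298 K, 1 atm, low modes treated after Grimme), above the separate molecules. Put as a shift, the barrier counted from the isolated molecules grows by 12.8 kcal/mol once free energy is used instead of electronic energy.

From where is the count made? The reactant side offers two zeros: the two molecules apart, and the two partners taken as a single minimum. The second zero gives a 41.5 kcal/mol barrier, in electronic energy, above the partners' complex. Counting from the complex of both partners instead of the separate molecules adds 4.5 kcal/mol to the electronic barrier. Once free energy is used on that second zero, the saddle point carries a 43.3 kcal/mol barrier, in free energy, above the partners' complex. The potential mimics ωB97M-V in def2-TZVPD.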